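What the forecaster could see: the structures, the bonds that change, the level, the medium and what was asked. What it could not see: any number of the calculation.

The step as drawn: `O=[S@@:9]1[CH2:3][C:2](c2ccco2)=[CH:5][CH2:1][O:4]1>>O=[S:9]=[O:4].c1coc([C:2](=[CH2:3])[CH:5]=[CH2:1])c1`

As drawn, from left to right, this step is a retro-hetero-Diels-Alder loss of sulfur dioxide from a sultine to a diene.

Read the reactant from the drawing. The ring holds six atoms: S9, C3, C2, C5, C1 and O4, in that order. S9 carries a further oxygen outside the ring, and C2 carries the furyl group. C2 and C5 share the ring double bond. C3 and C1 are both methylene carbons, one bonded to sulfur and the other to oxygen. Going to the right, C3-S9 and C1-O4 break, and sulfur dioxide leaves. C3-C2 rises to a double bond, and so does C5-C1. C2-C5 drops to a single bond, which leaves a diene with the furyl group on C2. O4-S9 rises to a double bond in the sulfur dioxide.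

Now the forecast. The forecaster reasoned that the carbon-sulfur bond was the weaker and longer of the two breaking bonds. It expected sulfur to absorb developing negative character. C3-S9 should then stretch well beyond C1-O4 at the transition state. The forecaster argued that the furyl group would conjugate with the forming diene. That conjugation should ease the transition state somewhat, and the forecaster inferred a barrier from it. The forecaster pictured both bonds elongated by a like fraction. It expected the diene to be only partly formed at that point. The transition state should then be central on the path.

Now the height of the climb. Barriers are counted from the minimum at the reactant end of the path; unless something else is named they are given in electronic energy, in the gas phase, at ωB97M-V/def2-TZVP//B3LYP-D3(BJ)/def2-SVP. The transition state computed for this step is the exo one; the endo one lies lower in energy. For this step the calculation gives a barrier in electronic energy above the minimum at the reactant end of the path at ωB97M-V/def2-TZVP//B3LYP-D3(BJ)/def2-SVP in the gas phase that comes to 22.1 kcal/mol. The blind forecast of 23.0 kcal/mol for the barrier in electronic energy above the minimum at the reactant end of the path at ωB97M-V/def2-TZVP//B3LYP-D3(BJ)/def2-SVP in the gas phase was 0.9 kcal/mol too high, which counts as a hit. The whole step comes with a reaction energy in electronic energy between the minima at the two ends of the path at ωB97M-V/def2-TZVP//B3LYP-D3(BJ)/def2-SVP in the gas phase that comes to 3.4 kcal/mol. The path runs in one stage.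

Next, the two bonds that break. Take the carbon-sulfur bond: the optimised structures give C3-S9 measuring 1.90 Å at the reactant end of the path, and then C3-S9 measuring 2.22 Å at the transition state. The forecast of 2.45 Å for C3-S9 was 0.23 Å too long.

Over at the carbon-oxygen bond, the calculation has C1-O4 measuring 1.45 Å at the reactant end of the path, and then C1-O4 measuring 2.01 Å at the transition state. The forecast of 2.05 Å for C1-O4 was 0.04 Å too long, which counts as a hit. The two bonds are elongated less evenly than the forecaster pictured, C1-O4 by a larger fraction than C3-S9.

Lengths done; now the bonding. By bond order is meant the Wiberg bond order in the IAO basis, by charge the IAO charge, at B3LYP-D3(BJ)/def2-SVP. The bond order of C3-S9 at the transition state, 0.47, is larger than that of C1-O4, 0.37. The carbon frame of the diene carries a bond order of 1.30 for C3-C2 at the transition state, a bond order of 1.45 for C5-C1 and a bond order of 1.36 for C2-C5. Sulfur and its ring oxygen share a bond order of 1.11 for O4-S9.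

For charges, compare one oxygen and one carbon at the two points. The oxygen pairs a charge of -0.56 e on O4 at the reactant end of the path with a charge of -0.69 e on O4 at the transition state. The carbon pairs a charge of -0.06 e on C1 at the reactant end of the path with a charge of -0.13 e on C1 at the transition state.

How far have the two breaking bonds come? C3-S9 has covered 46% of the way to its product bond order, and C1-O4 has covered 60% of the way to its product bond order. On average the two breaking bonds stand at 53% of their change in bond order. The blind forecast that the transition state would be central holds: the saddle point is central.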